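In `C[C:8][O:9]C.C[SiH:3](C)C>>C[C@@H:8]([O:9]C)[Si:3](C)(C)C`, the bonds to make are C8-Si3 and C8-H3, and the bond to break is Si3-H3. The step drawn here, read from left to right, is an insertion of a singlet carbene into the Si-H bond of a hydrosilane. On the left stand two molecules. The carbene carbon C8 has two neighbours as drawn, a methyl group and the oxygen O9 of a methoxy group. The partner is trimethylsilane, in which Si3 carries three methyl groups and the hydrogen H3. H3 passes from Si3 to C8, so silicon and hydrogen end up on the same carbon. On the right stands a single molecule that holds every atom of both partners. Its carbon C8 has four neighbours: the methyl carbon, O9, Si3 and the former H3. Si3 also has four carbon neighbours on this side, the three methyl carbons and C8. With four different groups, C8 is a stereocentre, and the drawing shows one configuration at it. Electronic energies in the gas phase are used throughout; a reaction energy is the difference between the separate, relaxed molecules of the two sides; the geometries come from B3LYP-D3(BJ)/def2-SVP and stay the same at both levels. This step's reaction energy is -75.2 kcal/mol at B3LYP-D3(BJ)/def2-SVP and -70.9 kcal/mol at B3LYP-D3(BJ)/def2-TZVP; that is a shift of +4.3 kcal/mol. Over 39 counted steps of this class, the median shift is +4.1 kcal/mol, with eight of ten between +3.0 kcal/mol and +4.9 kcal/mol; among those counted, this step lies inside that span. With a further step of this class in hand, its reaction energy at B3LYP-D3(BJ)/def2-SVP plus 4.1 kcal/mol stands for the one at B3LYP-D3(BJ)/def2-TZVP, allowing 1.1 kcal/mol, that span's farthest reach from its median; that margin is on the change of level alone. This step by the rule: -75.2 kcal/mol plus 4.1 kcal/mol comes to -71.1 kcal/mol, where B3LYP-D3(BJ)/def2-TZVP gives -70.9 kcal/mol, 0.2 kcal/mol away, inside the margin.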